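`C[S@@:9](=[O:3])[C:1]1(C)CCCCC[CH2:5]1`

Start with what sits around the sulfoxide. It is attached to a seven-membered carbon ring. S9 carries a methyl group and the oxygen O3, and it is bonded to C1, a ring carbon that also bears a methyl group and no hydrogen. The ring neighbour of C1 is C5, which carries H5. The reaction as drawn is `C[S@@:9](=[O:3])[C:1]1(C)CCCCC[CH2:5]1>>C[S:9][OH:3].C[C:1]1=[CH:5]CCCCC1`. O3 picks up H5 in a new H5-O3 bond, the H5-C5 bond breaks, the C1-S9 bond breaks, S9-O3 drops to a single bond, and C5-C1 rises to a double bond. The sulfur piece leaves with O3 and H5 on it, and the ring stays behind as an alkene. As drawn, from left to right, this step is a sulfoxide syn elimination.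

The forecaster reasoned that a tertiary carbon at C1 would make the C1-S9 bond weaker and more willing to break. It reasoned that the trisubstituted alkene would stabilize both the transition state and the product. The forecaster concluded that the barrier would be lower than for simple secondary systems. For the overall energy, the forecaster judged that the bonds lost and the bonds gained should roughly cancel. It expected the reaction to cost some energy overall.

A word on the bookkeeping: what follows is electronic energy at ωB97M-V/def2-TZVP on geometries from B3LYP-D3(BJ)/def2-SVP in the gas phase, with each barrier counted from the reactant at its lowest located minimum, wherever nothing else is named. How high is the step? The calculation finds a barrier that comes to 37.9 kcal/mol above the reactant at its lowest located minimum, in electronic energy at ωB97M-V/def2-TZVP//B3LYP-D3(BJ)/def2-SVP in the gas phase. The blind forecast of 28.0 kcal/mol for the barrier in electronic energy above the reactant at its lowest located minimum at ωB97M-V/def2-TZVP//B3LYP-D3(BJ)/def2-SVP in the gas phase was 9.9 kcal/mol too low.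

Zero-point energy comes next, and with it the step shows a barrier that comes to 34.0 kcal/mol above the reactant at its lowest located minimum, in electronic energy with zero-point energy at ωB97M-V/def2-TZVP//B3LYP-D3(BJ)/def2-SVP in the gas phase. Enthalpy gives a barrier that comes to 34.2 kcal/mol above the reactant at its lowest located minimum, in enthalpy at ωB97M-V/def2-TZVP//B3LYP-D3(BJ)/def2-SVP in the gas phase. Harmonic free energy gives a barrier that comes to 33.5 kcal/mol above the reactant at its lowest located minimum, in free energy (harmonic, 1 atm) at ωB97M-V/def2-TZVP//B3LYP-D3(BJ)/def2-SVP in the gas phase. With the low modes treated after Grimme, the figure is a barrier that comes to 33.6 kcal/mol above the reactant at its lowest located minimum, in free energy (low modes after Grimme, 1 atm) at ωB97M-V/def2-TZVP//B3LYP-D3(BJ)/def2-SVP in the gas phase.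

The standard state of a free energy for a dissolved species is the reference concentration at which that species is counted. With a molar reference, the harmonic treatment shows a barrier that comes to 33.5 kcal/mol above the reactant at its lowest located minimum, in free energy (harmonic, 1 M) at ωB97M-V/def2-TZVP//B3LYP-D3(BJ)/def2-SVP in the gas phase. The Grimme treatment on that reference shows a barrier that comes to 33.6 kcal/mol above the reactant at its lowest located minimum, in free energy (low modes after Grimme, 1 M) at ωB97M-V/def2-TZVP//B3LYP-D3(BJ)/def2-SVP in the gas phase.

Now the end of the step. The path has a reaction energy that comes to 5.5 kcal/mol between the minima at the two ends of the path, in electronic energy at ωB97M-V/def2-TZVP//B3LYP-D3(BJ)/def2-SVP in the gas phase. It also has a reaction energy that comes to -3.2 kcal/mol between the minima at the two ends of the path, in electronic energy at B3LYP-D3(BJ)/def2-SVP in the gas phase. The calculation reports a reaction energy that comes to 16.8 kcal/mol between the separate, relaxed molecules of the two sides, in electronic energy at ωB97M-V/def2-TZVP//B3LYP-D3(BJ)/def2-SVP in the gas phase. The blind forecast of 4.0 kcal/mol for the reaction energy in electronic energy between the separate, relaxed molecules of the two sides at ωB97M-V/def2-TZVP//B3LYP-D3(BJ)/def2-SVP in the gas phase was 12.8 kcal/mol too low.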